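`C[C:3]1=[CH:1][CH2:10][C:8](Cc2ccccc2)=[CH:4][CH2:6]1`

H10-H6 forms, H10-C10 breaks and C6-H6 breaks in this reaction: `C[C:3]1=[CH:1][CH2:10][C:8](Cc2ccccc2)=[CH:4][CH2:6]1>>C[c:3]1[cH:1][cH:10][c:8](Cc2ccccc2)[cH:4][cH:6]1.[H][H]`. The step drawn here, read from left to right, is a loss of dihydrogen from a cyclohexa-1,4-diene to an arene. On the left stands one molecule, the diene `C[C:3]1=[CH:1][CH2:10][C:8](Cc2ccccc2)=[CH:4][CH2:6]1`. Its ring is drawn with the double bonds C1-C3 and C4-C8, and the two ring carbons that separate them, C10 and C6, are saturated methylene carbons. The methyl group stands on C3 and the benzyl group on C8, each on a doubly bonded ring carbon; C3 and C8 are para to each other, as are C10 and C6. On the right stand two molecules: the arene `C[c:3]1[cH:1][cH:10][c:8](Cc2ccccc2)[cH:4][cH:6]1`, a benzene ring with a benzyl group and a methyl group, and dihydrogen `[H][H]`. New on the product side is H10-H6, the one bond that forms, and it joins a hydrogen from C10 to a hydrogen from C6. Gone are H10-C10 and C6-H6. Each of C10 and C6 carries two hydrogens on the left and one on the right. The ring is also drawn differently on the two sides: C1-C3 and C4-C8, double on the left, and C10-C1, C10-C8, C3-C6 and C6-C4, single on the left, are arene ring bonds on the right. Geometries, harmonic frequencies and energies are all computed at B3LYP-D3(BJ)/def2-SVP in the gas phase; the class is one in which one molecule becomes two; both reaction energies are differences between the separate, relaxed molecules of the two sides, product side less reactant side; each species counts as an ideal gas at 1 atm, 298.15 K. A correction of -15.5 kcal/mol leads from this step's reaction energy of 1.2 kcal/mol in electronic energy to -14.3 kcal/mol in free energy. By itself the entropy term is -9.7 kcal/mol: each of the two products has translation and rotation of its own, where the one reactant had a single share; beside the entropy term stands -5.8 kcal/mol of zero-point energy and thermal enthalpy. Whatever the class, over 8,144 computed steps in which one molecule becomes two, the largest with 24 non-hydrogen atoms, around a median of -15.1 kcal/mol, four in five of the corrections lie from -17.1 kcal/mol to -13.3 kcal/mol; a step of an unknown class can go by this: take 15.1 kcal/mol off its electronic reaction energy, give or take 2.0 kcal/mol. The margin is too narrow for some kinds of splitting, though, which take off about 18 kcal/mol. Within the class, over 117 counted steps, the correction has its median at -13.8 kcal/mol; -15.3 kcal/mol to -13.3 kcal/mol holds four of five; this step lies under that range. To estimate the reaction energy in free energy of a further step of this class, take 13.8 kcal/mol off its electronic reaction energy and allow 1.5 kcal/mol, as far as that range reaches from the median; both margins are on the correction between the two kinds of energy, neither on the level's own error. Here the rule by the count of molecules yields -13.9 kcal/mol and the calculation -14.3 kcal/mol: a gap of 0.4 kcal/mol, inside that rule's margin of 2.0 kcal/mol. The class's rule yields 1.2 kcal/mol less 13.8 kcal/mol, that is -12.6 kcal/mol, and leaves 1.7 kcal/mol to the computed -14.3 kcal/mol: outside the class's margin of 1.5 kcal/mol; here the coarser rule comes nearer.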